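Question: what does the step `CC(=O)[C:9](C)=[N+:6]=[N-:4].FC(F)[C:8]#[CH:1]>>CC(=O)[C@:9]1(C)[N:6]=[N:4][C:8](C(F)F)=[CH:1]1` make of its two molecules, bond by bond, and where does the step stand in its class?

In the diazo ketone `CC(=O)[C:9](C)=[N+:6]=[N-:4]`, C9 bears a methyl group and an acetyl group and is doubly bonded to N6, the central nitrogen, which carries the formal positive charge; N4, the terminal nitrogen, carries the formal negative charge. In the terminal alkyne `[CH:1]#[C:8]C(F)F`, C8 bears a difluoromethyl group and C1 bears one hydrogen.

The step drawn here, read from left to right, is a 1,3-dipolar cycloaddition of a diazo compound to an alkyne.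

C9 and C1 share no bond on the reactant side, and C9-C1 is a new bond on the product side. The other new bond, N4-C8, joins the terminal nitrogen to the carbon that bears the difluoromethyl group. C9-N6 drops to a single bond, and the triple bond C1-C8 is a double bond on the product side. No pair of bonded atoms comes apart. The product `CC(=O)[C@@:9]1(C)[CH:1]=[C:8](C(F)F)[N:4]=[N:6]1` is a ring of five atoms with no formal charges, and it holds a nitrogen-nitrogen double bond and a carbon-carbon double bond. C9 is a stereocentre in this ring, with the methyl group, the acetyl group, N6 and C1 as its four substituents.

All energies are electronic energies in the gas phase; by reaction energy is meant the difference between the separate, relaxed molecules of the two sides; the geometries come from B3LYP-D3(BJ)/def2-SVP and stay the same at both levels. This step's reaction energy is -42.8 kcal/mol at B3LYP/def2-SVP and -49.8 kcal/mol at B3LYP-D3(BJ)/def2-SVP: the reaction energy shifts by -7.0 kcal/mol. Over 479 counted steps of this class, the median shift is -7.3 kcal/mol and eight of ten fall between -9.5 kcal/mol and -5.5 kcal/mol; this step is among those counted and lies inside that span. With a further step of this class in hand, take 7.3 kcal/mol off its reaction energy at B3LYP/def2-SVP to estimate the one at B3LYP-D3(BJ)/def2-SVP; the margin is 2.2 kcal/mol (how far the span above reaches from its median); the margin tells how well the one level can stand in for the other in this class, not how accurate either is. Applied to this step, the rule turns -42.8 kcal/mol into -50.1 kcal/mol (less 7.3 kcal/mol); the calculation at B3LYP-D3(BJ)/def2-SVP has -49.8 kcal/mol; 0.3 kcal/mol apart, inside the margin.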